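Two new bonds have to be made in `O=c1o[cH:9][cH:7][cH:5][cH:6]1.CS[C:8]#[C:2]C>>CS[C:8]1=[C:2](C)[C@@H:9]2OC(=O)[C@H:6]1[CH:5]=[CH:7]2`: C6-C8 and C9-C2, and no bond is broken. The step drawn here, read from left to right, is a Diels-Alder reaction of a 2-pyrone with an alkyne. The pyrone ring holds six atoms, one of them oxygen, and it carries a carbonyl group. C6 is the ring carbon bonded to the carbonyl carbon, and C9 is the ring carbon bonded to the ring oxygen. C7 is bonded to C9 and C5 to C6, and C5-C7 joins the two. On the alkyne, C8 carries the methylthio group and C2 the methyl group, so C6 is joined to the sulfur-bearing carbon and C9 to the methyl-bearing one. Each of these two groups stays where it was, the methylthio group on C8 and the methyl group on C2.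

Other bonds change as well between the two drawings. C5-C7 rises to a double bond. C6-C5 and C7-C9 each drop to a single bond. C8-C2, a triple bond in the alkyne, is a double bond in the drawn product. In that product C9 is bonded to the ring oxygen, C7 and C2, and C6 to the carbonyl carbon, C5 and C8. The carbonyl carbon and the ring oxygen stay bonded to each other and now link C6 to C9 as a bridge.

Two conventions apply to everything that comes next. The setting, unless another is named: electronic energy, B3LYP-D3(BJ)/def2-SVP, the gas phase; a barrier is measured from the complex of the two partners. By bond order is meant the Wiberg bond order in the IAO basis.

The bonds to watch on the climb are C6-C8 and C9-C2. Once 27% of the stretch of the path in which the bonds change lies behind, the electronic energy at B3LYP-D3(BJ)/def2-SVP in the gas phase has come to 26.5 kcal/mol above the complex of the two partners; C6-C8 measures 2.54 Å (bond order 0.15), C9-C2 measures 2.25 Å (0.24). Where does the transition state lie? The transition state is reached at 38% of the stretch of the path in which the bonds change. How high is the barrier there? The calculation gives a 28.2 kcal/mol barrier above the complex of the two partners, in electronic energy at B3LYP-D3(BJ)/def2-SVP in the gas phase, beside a 30.9 kcal/mol barrier above the complex of the two partners, in electronic energy at ωB97M-V/def2-TZVP//B3LYP-D3(BJ)/def2-SVP in the gas phase. How far have the two forming bonds come at that point? The two forming bonds have made 33% of their change in bond order at the transition state, on average: by that measure (under 40% early, over 60% late) it is early; where it lies on the way, in per cent of the stretch, is another measure. The path runs in one stage.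

Past the transition state, the bonds to read remain C6-C8 and C9-C2. Once 75% of the stretch of the path in which the bonds change lies behind, the electronic energy at B3LYP-D3(BJ)/def2-SVP in the gas phase has come to 5.5 kcal/mol above the complex of the two partners; C6-C8 measures 2.03 Å (bond order 0.67), C9-C2 measures 1.66 Å (0.87). The path goes on beyond the point at 75% of that stretch: the energy there is still 33.0 kcal/mol above the minimum at the product end of the path. The step has a reaction energy between the minima at the two ends of the path, in electronic energy at B3LYP-D3(BJ)/def2-SVP in the gas phase that comes to -27.5 kcal/mol.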